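Question: for the addition of `N=[C:7]=[CH:3][OH:5]` to `C[CH:8]=[O:2]`, how does the computed barrier depend on the level at which the energy is evaluated?

Two bonds form, C7-C8 and O2-H5. One bond, O5-H5, breaks. The labelled equation is `N=[C:7]=[CH:3][OH:5].C[CH:8]=[O:2]>>[H]/N=[C:7](\[CH:8](C)[OH:2])[CH:3]=[O:5]`. In `N=[C:7]=[CH:3][OH:5]` the hydroxyl hydrogen H5 sits on O5, O5 sits on C3, and C3 is doubly bonded to C7. In `C[CH:8]=[O:2]` the carbonyl carbon C8 carries O2. As H5 passes from O5 to O2 and C7 attaches to C8, the drawn structures change along the chain. C3-C7 drops to a single bond. C3-O5 rises to a double bond. C8-O2 drops to a single bond. The product `[H]/N=[C:7](/[CH:3]=[O:5])[CH:8](C)[OH:2]` is an aldehyde bearing an imine carbon with a new hydroxyl group beside it. At the saddle point the reacting atoms H5, O5, C3, C7, C8 and O2 form a ring of six atoms.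

The saddle point and the minima on both sides of it were optimised at B3LYP-D3(BJ)/def2-SVP; every other level is a single point on those geometries. How high is the barrier at the level of the geometries? What do the other two levels give? By how much does each move the number?

A convention comes before any energy: what follows is electronic energy at B3LYP-D3(BJ)/def2-SVP in the gas phase wherever nothing else is named, with each barrier counted from the separated molecules. The optimisation level itself yields a barrier of 6.1 kcal/mol in electronic energy above the separated molecules at B3LYP-D3(BJ)/def2-SVP in the gas phase. The next level in the series gives a barrier of 13.5 kcal/mol in electronic energy above the separated molecules at M06-2X/def2-TZVP//B3LYP-D3(BJ)/def2-SVP in the gas phase. The remaining single point returns a barrier of 14.3 kcal/mol in electronic energy above the separated molecules at ωB97M-V/def2-TZVP//B3LYP-D3(BJ)/def2-SVP in the gas phase.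

Now the shifts, in the same order of levels. For this saddle point, going from B3LYP-D3(BJ)/def2-SVP to M06-2X/def2-TZVP//B3LYP-D3(BJ)/def2-SVP, in electronic energy in the gas phase, raises the barrier, counted from the separated molecules, by 7.4 kcal/mol. Likewise, going from B3LYP-D3(BJ)/def2-SVP to ωB97M-V/def2-TZVP//B3LYP-D3(BJ)/def2-SVP, in electronic energy in the gas phase, raises the barrier, counted from the separated molecules, by 8.2 kcal/mol.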